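A: The forecaster could see the structures, the bonds that change, the level, the medium and the question. What it could not see was any energy, length or bond order from the calculation. The step as drawn is `COC(=O)[C:7](/[CH:3]=[N:5]/c1cccc([N+](=O)[O-])c1)=[N+:6]=[N-:1]>>COC(=O)[c:7]1[cH:3][n:5](-c2cccc([N+](=O)[O-])c2)[n:1][n:6]1`.

B: Which groups sit where?

A: In the drawing, N5 is doubly bonded to C3 and carries the nitro-substituted aryl ring. C3 is a CH joined to C7, and C7 carries the ester group and the diazo group. N6 is the inner diazo nitrogen, with a formal plus charge, and N1 is the terminal one, with a formal minus charge.

B: And the new bond?

A: The one bond drawn as new is N5-N1. The product ring has five atoms, three nitrogens and two carbons.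

A: The step drawn here, read from left to right, is a ring closure of an alpha-diazoimine to a 1,2,3-triazole.

B: How did the forecaster reason from there?

A: The forecaster reasoned that this closure should be facile because the product is a stable ring. The forecaster reasoned that the ester on C7 would hold the diazo carbon in conjugation and so slightly raise the barrier. The forecaster reasoned that the nitro-substituted aryl on N5 would drain the imine nitrogen and retard its attack on N1.

B: How heavily did those two effects count?

A: The forecaster judged both effects minor, since it thought the formation of the ring would drive the closure. The forecaster concluded that the barrier should be low yet above negligible.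

B: And the transition state?

A: The forecaster reasoned that a product considerably more stable than the open chain should put the transition state on the reactant side. The forecaster expected an early saddle point with a long forming bond.

B: Now the energies, please.

A: The level is ωB97M-V/def2-TZVP//B3LYP-D3(BJ)/def2-SVP in the gas phase and the energies are given in electronic energy, unless something else is named; a barrier is counted from the minimum at the reactant end of the path. Across the whole step the calculation has a reaction energy in electronic energy between the minima at the two ends of the path at ωB97M-V/def2-TZVP//B3LYP-D3(BJ)/def2-SVP in the gas phase that comes to -16.5 kcal/mol.

B: Does a continuum medium move the climb?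

A: Going from the gas phase to the SMD (solvation model based on density) continuum model of acetonitrile at B3LYP-D3(BJ)/def2-SVP, in electronic energy, moves the barrier, counted from the reactant at its lowest located minimum, by 0.6 kcal/mol, which counts as about the same. For the other medium, going from the gas phase to the SMD (solvation model based on density) continuum model of toluene at B3LYP-D3(BJ)/def2-SVP, in electronic energy, moves the barrier, counted from the reactant at its lowest located minimum, by 0.6 kcal/mol, which counts as about the same.

B: And the height itself, across the functionals?

A: On the geometries optimised at B3LYP-D3(BJ)/def2-SVP, the saddle point's and those of the minima on both sides, the barrier in electronic energy above the minimum at the reactant end of the path in the gas phase comes to 7.9 kcal/mol at B3LYP-D3(BJ)/def2-SVP, 9.0 kcal/mol at B3LYP-D3(BJ)/def2-TZVP, 13.0 kcal/mol at M06-2X/def2-TZVP, 10.9 kcal/mol at ωB97X-D/def2-TZVP and 10.5 kcal/mol at ωB97M-V/def2-TZVP. The blind forecast of 13.0 kcal/mol for the barrier in electronic energy above the minimum at the reactant end of the path at ωB97M-V/def2-TZVP//B3LYP-D3(BJ)/def2-SVP in the gas phase came out 2.5 kcal/mol too high.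

B: What does the path look like?

A: The path has a single stage. The saddle point has a single imaginary frequency of 142i cm-1.

B: And the forming bond?

A: The optimised structure has N5-N1 measuring 2.20 Å at the transition state. The forecast of 2.05 Å for N5-N1 came out 0.15 Å too short, which counts as a hit. In the finished ring the calculation has N5-N1 measuring 1.37 Å at the product end of the path.

B: How far have the bonds come?

A: The bond orders are of Wiberg's kind, in the IAO basis and the charges are IAO charges, at B3LYP-D3(BJ)/def2-SVP. The forming bond carries an N5-N1 bond order of 0.33 at the transition state. Along the rest of the ring, the calculation has a C3-C7 bond order of 1.20, an N5-C3 bond order of 1.66 and an N6-N1 bond order of 2.25. N5-N1 stands at 25% of its change in bond order. The blind forecast that the transition state would be early holds: the saddle point is early.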